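`Brc1ccc([CH2:6][OH:9])cc1.CC(C)[CH:8]=[O:4]>>Brc1ccc([CH:6]=[O:9])cc1.CC(C)[CH2:8][OH:4]`

`Brc1ccc([CH2:6][OH:9])cc1.C[CH:8]=[O:4]>>Brc1ccc([CH:6]=[O:9])cc1.C[CH2:8][OH:4]`

As drawn, from left to right, either reaction is an uncatalysed transfer of two hydrogens from an alcohol to a carbonyl group.

The only change between the two drawings sits on the aldehyde: the isopropyl member carries an isopropyl group on C8, and the methyl member carries a methyl group there. C8 is the carbonyl carbon, double-bonded to O4 and bearing one hydrogen of its own. It gains a bond in the reaction, and the changed group stands directly on it. By name, the aldehyde of the isopropyl member is isobutyraldehyde and that of the methyl member is acetaldehyde. The alcohol is the same in both: para-bromobenzyl alcohol, a benzene ring with a bromine on one side and, opposite it, the carbon C6, which holds O9 and two hydrogens, one of them H6. H9 sits on O9. Both members change their bonds alike. H6-C6 breaks and H6-C8 forms, carrying H6 from carbon to carbon. O9-H9 breaks and H9-O4 forms, carrying H9 from oxygen to oxygen. C6-O9 rises to a double bond, and C8-O4 drops to a single bond. The bromine and the ring stay as drawn. Para-bromobenzaldehyde comes out of both reactions; the second product is isobutyl alcohol in the isopropyl member and ethanol in the methyl member.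

Either member's barrier starts from the separated molecules; no lower barrier is named where the two lie within 1.0 kcal/mol; both levels use one set of geometries, optimised at B3LYP-D3(BJ)/def2-SVP; the numbers compared are electronic energies in the gas phase.

The isopropyl member comes to a barrier of 16.3 kcal/mol at B3LYP-D3(BJ)/def2-SVP, the methyl member to one of 17.4 kcal/mol; between the two lies a gap of 1.1 kcal/mol, the isopropyl member being the lower.

At B3LYP-D3(BJ)/def2-TZVP one finds a barrier of 20.6 kcal/mol for the isopropyl member and of 21.8 kcal/mol for the methyl member; the isopropyl member's is the lower by 1.2 kcal/mol.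

The isopropyl member's barrier moves by +4.3 kcal/mol from B3LYP-D3(BJ)/def2-SVP to B3LYP-D3(BJ)/def2-TZVP, the methyl member's by +4.4 kcal/mol: the gap (the methyl member's barrier less the isopropyl member's) goes from +1.1 kcal/mol to +1.2 kcal/mol and so moves by 0.1 kcal/mol.

Over 250 counted pairs, made of 226 reactions of this class, the sizes of the moves have these medians: 5.5 kcal/mol for a barrier, 0.4 kcal/mol for a gap; for eight of ten gaps the move is 0.8 kcal/mol or less; the order that is called at B3LYP-D3(BJ)/def2-SVP, in 136 pairs, stands at B3LYP-D3(BJ)/def2-TZVP in 104, is turned round in none and is too close to call in 32; the count takes in this pair too.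

With a further pair of the class in view, the estimate of the gap at B3LYP-D3(BJ)/def2-TZVP is the gap at B3LYP-D3(BJ)/def2-SVP, to within 0.8 kcal/mol in eight cases of ten; against a gap's 0.4 kcal/mol, a barrier's own median move is 5.5 kcal/mol: twice as much or more; these numbers leave aside how near either level comes to the truth.

The gap of this pair moves by 0.1 kcal/mol, which lies within the 0.8 kcal/mol that covers eight cases of ten; the order of the two holds, with the isopropyl member the lower at B3LYP-D3(BJ)/def2-SVP as at B3LYP-D3(BJ)/def2-TZVP.

How often such an estimate holds was counted on some computed cases of the class; for further cases it may hold less often.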